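The forecaster thought first of the charges, and it reasoned that opposite charges on neighbouring atoms of one carbon would be badly unstable in the gas phase.

The reaction as drawn brings the substrate and the pyridone together: `CC(=C1C(O[C@H](CCCCCCCC)[C@H]1[C@@](OCC(F)(F)F)([O-:3])[NH2+:10]CCC)=O)C.c1[nH:1][c:5](=[O:2])ccc1>>C(CCCCC[C@@H]1[C@@H]([C@]([OH:3])(OCC(F)(F)F)[NH:10]CCC)C(=C(C)C)C(=O)O1)CC.c1[n:1][c:5](ccc1)[OH:2]`. In kind, the step is a proton relay through 2-pyridone that turns a zwitterionic tetrahedral adduct into the neutral one. In the substrate, N10 bears H10 and a positive charge, O3 bears a negative charge, and both atoms are bonded to one carbon. In the pyridone, N1 bears H1 and C5 bears O2. As drawn, O3-H1 and H10-O2 form, and N10-H10 and N1-H1 break.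

What barrier should such a step have? The forecaster reasoned that O3 would remain a strong base and that the N1-H1 bond would be fairly acidic. It expected both transfers to run downhill. Neutralising the charges should release far more energy than the tautomer penalty would cost. The forecaster concluded that such a step should face a very low barrier.

What should the transition state look like? The forecaster judged O3 the strongest driving force, so H1 should be largely delivered to O3. The new O3-H1 bond would then be only slightly stretched. The pyridone should then resemble a pyridinolate, and that should make O2 basic enough to pull H10 from N10. H10 would stay closer to N10, and the forming H10-O2 bond would be clearly longer.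

How high is the climb? Both geometries and energies were produced by OrbMol v2, a neural network potential. Counting starts at the reactant-side minimum, in gas-phase electronic energy; at the start of the path the molecules lie together as a single complex. The reaction energy comes first, as a -4.7 kcal/mol reaction energy between the minima at either end, where the products lie together as one complex. The step itself has a barrier that comes to 4.6 kcal/mol; the blind forecast of 3.0 kcal/mol for the barrier turned out 1.6 kcal/mol too low. One conformer and arrangement of the partners was followed, and a lower one is not ruled out.

The Wiberg bond orders were taken from GFN2-xTB. How far has each bond changed at the saddle point? On the reactant side the substrate has N10-H10 of length 1.04 Å at the start of the path, and the pyridone has N1-H1 of length 1.05 Å at the path's reactant end. The saddle point has N10-H10 measuring 1.10 Å at the saddle and N1-H1 measuring 1.35 Å in the transition state. N10-H10 in the transition state, 1.10 Å, is shorter than N1-H1, 1.35 Å. The same two bonds show a bond order of 0.69 for N10-H10 at the saddle point and a bond order of 0.36 for N1-H1. Within the pyridone ring's carbonyl unit, the calculation gives a bond order of 1.37 for O2-C5. For the forming bonds, the saddle point shows a bond order of 0.50 for O3-H1 and a bond order of 0.19 for H10-O2.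

What are their lengths? The products have O3-H1 at 0.99 Å at the product end of the path and H10-O2 measuring 1.00 Å in the path's last minimum.

The optimised saddle point shows O3-H1 at 1.15 Å at the saddle; the guess of 1.12 Å for O3-H1 ended up 0.03 Å too short.

On the side of the pyridone oxygen, the same structure has H10-O2 measuring 1.49 Å in the transition structure; the forecast of 1.45 Å for H10-O2 came out 0.04 Å too short. The potential stands in for ωB97M-V in def2-TZVPD. One shift fitted to DFT on like steps lowered the energy of the saddle point by three tenths of a kcal/mol. Zero-point energy is left out of the electronic energies, while a hydrogen moves in this step.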